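Start with the rings, you see a pyridine ring sharing an edge with a benzene ring, and together they make a quinoline. A hydroxyl group sits on the benzene half, on the carbon beside the fusion carbon that carries the ring nitrogen. Here is the whole molecule: `c1c(cccc1)[CH2:6][N:2]([C:7]([c:3]1[cH:4]cc2cccc(c2n1)O)=[O:5])[CH2:1]C#N`

Now find C3, the ring carbon bonded to the ring nitrogen and to C4. It carries the carbonyl carbon C7, and C7 holds O5 and N2. What hangs on N2? You find a benzyl group, attached through C6, and a cyanomethyl group, attached through C1. What happens here is a rotation around the carbon-nitrogen bond of a tertiary amide. On the carbon end of that bond you have O5 and the quinoline, and on the nitrogen end you have those two arms. Energies and geometries stem from the neural network potential OrbMol v2.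

Which arm sits beside the carbonyl oxygen, and does that change? The side of O5 is held by C6 at the outset and by C1 at the finish. Follow the cyanomethyl arm: the dihedral angle O5-C7-N2-C1 moves from about 160° through 70° at the top to about 0°. Follow the benzyl arm: the torsion O5-C7-N2-C6 runs from about 5° through -70° at the top to about -165°. Where are they midway? At the top C6 and C1 straddle the carbonyl plane and lean toward O5.

What happens to the turning bond itself? C7-N2 stands at 1.43 Å at the top, against 1.37 Å at the outset and 1.36 Å at the finish. And the carbonyl beside it? At the top C7-O5 is 1.20 Å; it is 1.22 Å at the outset and 1.22 Å at the finish. Does N2 stay flat on the way? The sum of the three bond angles at N2 goes from 357° at the outset to about 345° at the top and to 358° at the finish.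

Does the quinoline stand by and watch? A turn about C7-C3 comes with the motion. At the top the tilt about C7-C3, counted from flat, comes to about 0°; it is about 45° at the outset and about 40° at the finish. And the bond that links it to the carbonyl? C7-C3 is 1.51 Å at all three points.

Where do these shapes get their energies? The potential approximates ωB97M-V with def2-TZVPD. You can now read the profile in order. Counting starts at the starting form, in gas-phase electronic energy. What does the passage cost? You must cross a saddle point 17.8 kcal/mol above the start. The path started from a single starting conformer. And the balance between the ends? The end lies at 0.0 kcal/mol against the start, which counts as level. Keep in mind what this path covers. Just one of the two paths over the top was computed.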